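`C[C:7](=[O:1])/[CH:4]=[C:5](/c1ccc(C(F)(F)F)cc1)[CH3:9]`

How strongly does the barrier of this step answer to the one group on C5?

We put the first member on the board: `C[C:7](=[O:1])/[CH:4]=[C:5](/c1ccc(C(F)(F)F)cc1)[CH3:9]>>C/[C:7]([OH:1])=[CH:4]/[C:5](c1ccc(C(F)(F)F)cc1)=[CH2:9]`. Reading it from left to right, H9 sits on the methyl carbon C9 and ends up on the carbonyl oxygen O1. H9-C9 breaks and H9-O1 forms. Along the chain between them, C9-C5 rises to a double bond, C5-C4 drops to a single bond, C4-C7 rises to a double bond and C7-O1 drops to a single bond. The second member is `CC/C(C)=C/C(C)=O`, and we write its reacting atoms beside the first: `CC/[C:5]([CH3:9])=[CH:4]/[C:7](C)=[O:1]`. Its atoms carry the same labels, with an ethyl group on C5 in place of the 4-(trifluoromethyl)phenyl group.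

Where does that change sit? C5 holds neither of the two bonds to H9. It stands right next to C9, the carbon that gives up H9, and it carries a double bond in both structures: to C4 in the reactant, to C9 in the product. The oxygen O1 is further off, at the other end of the chain.

This leaves us with open questions. How high is each barrier? How far has each of the two bonds to H9 come at the transition state? And where does each step end?

We begin with the energies, and with the convention behind them: the level is ωB97M-V/def2-TZVP//B3LYP-D3(BJ)/def2-SVP in the gas phase and the energies are given in electronic energy, unless something else is named; a barrier is counted from the reactant at its lowest located minimum. With that on the board, going from the 4-(trifluoromethyl)phenyl member to the ethyl member raises the barrier in electronic energy above the reactant at its lowest located minimum at ωB97M-V/def2-TZVP//B3LYP-D3(BJ)/def2-SVP in the gas phase by 1.6 kcal/mol, from 28.9 kcal/mol to 30.5 kcal/mol.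

Now we look at each transition state in turn. The group stands next to C9. The bond to ask about is therefore H9-C9, and then its partner H9-O1. For the language of progress, the bond orders are of Wiberg's kind, in the IAO basis, at B3LYP-D3(BJ)/def2-SVP. At the transition state of the 4-(trifluoromethyl)phenyl member, H9-C9 and H9-O1 are about equally far along. Over on the ethyl side, at the transition state of the ethyl member, H9-C9 and H9-O1 are about equally far along.

Where on the path do these saddle points stand? In the calculation, the transition state is central in both members. We set the two structures side by side, bond by bond: the two members are about the same in the H9-O1 distance, the H9-C9 distance, the mean share of their change in bond order that the two forming and breaking bonds have made and the synchronicity, all at the transition state.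

That leaves the far end of the path, where each product has a hydroxyl group on C7 and a methylene end at C9. For the two products, the reaction energy in electronic energy between the separate, relaxed molecules of the two sides at ωB97M-V/def2-TZVP//B3LYP-D3(BJ)/def2-SVP in the gas phase for the 4-(trifluoromethyl)phenyl member, 9.1 kcal/mol, is lower than that for the ethyl member, 11.1 kcal/mol.

One more pair of barriers goes on the board: the barrier in electronic energy above the reactant at its lowest located minimum at B3LYP-D3(BJ)/def2-SVP in the gas phase for the ethyl member, 27.7 kcal/mol, is higher than that for the 4-(trifluoromethyl)phenyl member, 26.3 kcal/mol.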